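The bonds at stake in `CC[C:7](=[O:1])/[C:8](OC(F)(F)F)=[C:9](/C)[O:6][SiH3:5]>>CC/[C:7]([O:1][SiH3:5])=[C:8](\OC(F)(F)F)[C:9](C)=[O:6]` are O1-Si5, which forms, and O6-Si5, which breaks. Around them the drawn skeleton reorganises: C7-C8 rises to a double bond, C9-O6 rises to a double bond, O1-C7 drops to a single bond and C8-C9 drops to a single bond. As drawn, from left to right, this step is a 1,5-shift of a silyl group between the two oxygens of a silyl enol ether of a 1,3-dicarbonyl compound.

A sceptic asks what has to be known before any figure is believed. How high is the saddle point? In which kind of energy is that height stated? From which zero is it counted? Where does the path end?

A height needs its terms fixed: barriers are counted from the reactant at its lowest located minimum; unless something else is named they are given in electronic energy, in the gas phase, at ωB97M-V/def2-TZVP//B3LYP-D3(BJ)/def2-SVP. For this step the calculation gives a 5.9 kcal/mol barrier in electronic energy above the reactant at its lowest located minimum at ωB97M-V/def2-TZVP//B3LYP-D3(BJ)/def2-SVP in the gas phase.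

Is that the figure to carry away? The kinds of energy have to be taken one at a time, beginning from this electronic number. What becomes of it once zero-point energy is included? The same saddle point then carries a 5.7 kcal/mol barrier in electronic energy with zero-point energy above the reactant at its lowest located minimum at ωB97M-V/def2-TZVP//B3LYP-D3(BJ)/def2-SVP in the gas phase.

Enthalpy is the next thing to test. The enthalpy of activation is the enthalpy difference between the transition state and the reactant, that is, the electronic energy difference with zero-point energy and the thermal energy of motion included, at constant pressure. On that footing the step has a 5.3 kcal/mol barrier in enthalpy above the reactant at its lowest located minimum at ωB97M-V/def2-TZVP//B3LYP-D3(BJ)/def2-SVP in the gas phase. Going from electronic energy to enthalpy at B3LYP-D3(BJ)/def2-SVP in the gas phase moves the barrier, counted from the reactant at its lowest located minimum, by 0.6 kcal/mol, which counts as about the same.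

What does free energy do to the count? With the harmonic treatment the step carries a 6.0 kcal/mol barrier in free energy (harmonic, 1 atm) above the reactant at its lowest located minimum at ωB97M-V/def2-TZVP//B3LYP-D3(BJ)/def2-SVP in the gas phase. Going from electronic energy to free energy (harmonic, 1 atm) at B3LYP-D3(BJ)/def2-SVP in the gas phase moves the barrier, counted from the reactant at its lowest located minimum, by 0.1 kcal/mol, which counts as about the same.

Do the low modes matter? Treated after Grimme, they leave the step with a 6.0 kcal/mol barrier in free energy (low modes after Grimme, 1 atm) above the reactant at its lowest located minimum at ωB97M-V/def2-TZVP//B3LYP-D3(BJ)/def2-SVP in the gas phase.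

And the standard state, which still has to be examined? In the harmonic treatment the step now shows a 6.0 kcal/mol barrier in free energy (harmonic, 1 M) above the reactant at its lowest located minimum at ωB97M-V/def2-TZVP//B3LYP-D3(BJ)/def2-SVP in the gas phase. With the low modes after Grimme it shows a 6.0 kcal/mol barrier in free energy (low modes after Grimme, 1 M) above the reactant at its lowest located minimum at ωB97M-V/def2-TZVP//B3LYP-D3(BJ)/def2-SVP in the gas phase.

The zero itself still needs checking. From where else can the count start? The minimum at the reactant end of the path is a starting point of its own, and the step also carries a 5.9 kcal/mol barrier in electronic energy above the minimum at the reactant end of the path at ωB97M-V/def2-TZVP//B3LYP-D3(BJ)/def2-SVP in the gas phase.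

One question remains: where does the step lead? The path has a 0.7 kcal/mol reaction energy in electronic energy between the minima at the two ends of the path at ωB97M-V/def2-TZVP//B3LYP-D3(BJ)/def2-SVP in the gas phase. The calculation also shows a 0.7 kcal/mol reaction energy in electronic energy between the minima at the two ends of the path at B3LYP-D3(BJ)/def2-SVP in the gas phase.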